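`CC(=O)c1ccc(-c2ccc[c:5]([N:8]=[N+:9]=[N-:1])[n:6]2)cc1>>CC(=O)c1ccc(-c2ccc[c:5]3[n:8][n:9][n:1][n:6]23)cc1`

`c1cc(-c2ccoc2)[n:6][c:5]([N:8]=[N+:9]=[N-:1])c1>>c1cc(-c2ccoc2)[n:6]2[n:1][n:9][n:8][c:5]2c1`

Each of the two reactions drawn here, read from left to right, is an azide-tetrazole ring closure.

The single change between the two structures is the aryl group on the pyridine ring. The 4-acetylphenyl member carries a benzene ring with an acetyl group on the ring carbon opposite its point of attachment, and the 3-furyl member carries a furan ring joined through a carbon that has no bond to the furan oxygen. Everything else in the two starting molecules is the same. Each is a pyridine with a substituent on both carbons flanking the ring nitrogen N6. C5 bears the azide chain, attached through N8, with N9 in the middle and N1 at the free end. The other carbon flanking N6 bears the aryl group.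

In both reactions the free end of the azide swings round to the ring nitrogen, and N6-N1 forms. No bond breaks as drawn. C5-N8 gains double-bond character, and N9-N1, the end link of the azide chain, becomes a bond of the new ring. The formal charges drawn on N9 and N1 are gone in the products.

The changed group sits next to a reacting atom: its point of attachment is the ring carbon bonded to N6, the atom at which the new bond forms. It is not on any atom that gains or loses a bond.

Each product is a bicycle: a five-membered tetrazole ring made of C5, N8, N9, N1 and N6, fused to the six-membered former pyridine ring, which shares C5 and N6 with it. The aryl group stays on its carbon.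

For either member a barrier is the height above the reactant at its lowest located minimum; the kind of energy and the medium stay the same throughout: electronic energy, in the gas phase; the energies at both levels rest on the geometries optimised at B3LYP-D3(BJ)/def2-SVP; no lower barrier is named where the two lie within 1.0 kcal/mol.

The 4-acetylphenyl member comes to a barrier of 22.0 kcal/mol at B3LYP/def2-SVP, the 3-furyl member to one of 20.7 kcal/mol; the 3-furyl member's is the lower by 1.3 kcal/mol.

The 4-acetylphenyl member's barrier stands at 20.9 kcal/mol and the 3-furyl member's at 19.6 kcal/mol at B3LYP-D3(BJ)/def2-SVP; the 3-furyl member's is the lower by 1.3 kcal/mol.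

The change from B3LYP/def2-SVP to B3LYP-D3(BJ)/def2-SVP moves the 4-acetylphenyl member's barrier by -1.1 kcal/mol and the 3-furyl member's by -1.1 kcal/mol: taken as the 3-furyl member's barrier less the 4-acetylphenyl member's, the gap is -1.3 kcal/mol before the change and after, the same to the tenth.

Among 442 counted pairs that 386 reactions of the class form, a single barrier moves by a median of 0.6 kcal/mol, the gap of a pair by a median of 0.1 kcal/mol, signs left aside; eight of ten gaps stay within 0.1 kcal/mol; among the 89 pairs with a called gap at B3LYP/def2-SVP the order is the same at B3LYP-D3(BJ)/def2-SVP for 82, the other way round for none and too close to call for 7; this pair is one of those counted.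

When a further pair of the class is taken up, the gap at B3LYP-D3(BJ)/def2-SVP is estimated as the gap at B3LYP/def2-SVP, plus or minus 0.1 kcal/mol in eight cases of ten; the barriers themselves move at least twice as far: 0.6 kcal/mol in the median against 0.1 kcal/mol; these numbers leave aside how near either level comes to the truth.

Here the gap moves by 0.0 kcal/mol, which is within the allowance of 0.1 kcal/mol; the pair's order holds: the 3-furyl member has the lower barrier at B3LYP/def2-SVP and at B3LYP-D3(BJ)/def2-SVP.

How often such an estimate holds was counted on some computed cases of the class; for further cases it may hold less often.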